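Notes to self on a methoxy shift. What the forecaster could see: the two drawn structures, the list of bonds that change, the level of theory and the medium. What it could not see: any number from the calculation, neither a length nor an energy.

The reaction is `C=[C:8]1[O:9][CH:6]1[O:2]C>>C=[C:8]([O:2]C)[CH:6]=[O:9]`. The reactant `C=[C:8]1[O:9][CH:6]1[O:2]C` has a three-membered ring made of C6, C8 and O9. C8 also carries an exocyclic methylene group, and C6 carries the methoxy oxygen O2. In the product `C=[C:8]([CH:6]=[O:9])[O:2]C` the ring is gone. O2 is bonded to C8, and C6 and O9 make up an aldehyde group. Reading the two drawings side by side: C6-O2 breaks, C8-O9 breaks, C8-O2 forms, and C6-O9 rises to a double bond. The four reacting atoms C6, O2, C8 and O9 form a four-membered ring at the transition state.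

Now the forecast. The forecaster reasoned that O2 would bridge C6 and C8 while the ring bond to O9 stretched. It thought the lone pairs on O2 could carry partial bonds to both carbons, and it expected the lone pairs on O9 to push toward a carbonyl at C6. The forecaster argued that the opening of the small ring should help the step. It also reasoned that three bonds changing in one motion would cost something, so it expected a barrier that a small ring could manage. On the geometry, the forecaster reasoned that the bridging would demand real progress in both breaking bonds. It therefore expected C6-O2 and C8-O9 to be stretched to about the same length, with C6-O2 the slightly longer one. The forecaster judged that the transition state should be central.

Next, the calculated saddle point, geometry to begin with. It shows C6-O2 at 1.59 Å and C8-O9 at 2.22 Å and C8-O2 at 2.10 Å at the transition state. Setting the two breaking bonds side by side: C8-O9 at the transition state, 2.22 Å, is longer than C6-O2, 1.59 Å. For what comes next I need a convention: bond orders are Wiberg bond orders in the IAO basis and charges are IAO charges, at B3LYP-D3(BJ)/def2-SVP on the data set's geometries. On the two breaking bonds: the bond order of C6-O2 at the transition state, 0.63, is larger than that of C8-O9, 0.32. The new bond comes out with a bond order of 0.32 for C8-O2 at the transition state, and the growing carbonyl with a bond order of 1.37 for C6-O9. As shares of each bond's own change: C6-O2 stands at 38% of its change in bond order, and C8-O9 stands at 74% of its change in bond order. For the new bond, C8-O2 stands at 28% of its change in bond order. Averaged, the three forming and breaking bonds have made 46% of their change in bond order on average. The charges at the two oxygens are -0.52 e on O9 and -0.40 e on O2.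

Then the energies, with their convention stated once: unless something else is named, an energy here is an electronic energy at B3LYP-D3/TZVP in the gas phase, and a barrier is counted from the reactant as the data set optimised it on its own. The RGD1 data set reports no path followed from this saddle point at a DFT level; it assigned the saddle point to this reaction with a trained classifier; the energies, at B3LYP-D3/TZVP, are the set's own, and the bond orders and charges are ours, at B3LYP-D3(BJ)/def2-SVP on the set's geometries. The data set lists this step in the opposite direction: the side told here as the reactant is the one that it lists as the product, and the barrier told here is counted from the data set's own energies of the saddle point and of that side. The calculation gives a barrier of 58.9 kcal/mol in electronic energy at B3LYP-D3/TZVP in the gas phase (above the reactant as the data set optimised it on its own). Between the two sides it gives a reaction energy in electronic energy at B3LYP-D3/TZVP in the gas phase (between the molecules of the two sides, each as the data set optimised it on its own) that comes to -29.5 kcal/mol. For the way back it gives an 88.5 kcal/mol reverse barrier in electronic energy at B3LYP-D3/TZVP in the gas phase (above the product as the data set optimised it on its own).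

The verdicts, item by item. On the barrier: the blind forecast of 33.0 kcal/mol for the barrier in electronic energy at B3LYP-D3/TZVP in the gas phase (above the reactant as the data set optimised it on its own) lies 25.9 kcal/mol under the calculated value. On the methoxy bond that breaks: the blind forecast of 1.95 Å for C6-O2 at the transition state is 0.36 Å longer than the calculated value. On the ring bond that breaks: the forecast of 1.90 Å for C8-O9 is 0.32 Å shorter than the calculated value. On the position of the transition state: the blind forecast that the transition state would be central holds: this is a central transition state.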